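Look at the reacting atoms of `C=[C:9]([N:3]=[C:7]=O)[OH:1]` and you can read the groups straight off the drawing: C9 bears a hydroxyl group, whose oxygen is O1, and a methylene end, and it is joined to N3 of an isocyanate group. C7 is the carbon of that group, with one double bond to N3 and one to its oxygen. The reactant is an enol and an isocyanate in one molecule. On the other side of the arrow you have `C=[C:9]=[N:3][C:7](=O)[OH:1]`. The steps of one class all share one pattern of changing bonds between the same elements; in this step a carbon-oxygen bond forms, a carbon-oxygen bond breaks, a carbon-nitrogen single bond becomes a double bond and a carbon-nitrogen double bond becomes a single bond; the members are steps that start from one molecule, taken from a public data set and computed anew. The class takes in which changing bonds share an atom and leaves out all else in a structure; in size the members go up to 9 non-hydrogen atoms. Which bonds are these on your drawing? The carbon-oxygen bond that breaks is C9-O1, and the one that forms is O1-C7. And the two carbon-nitrogen bonds? N3-C7 drops to a single bond, and C9-N3 rises to a double bond. What is new in the product? C9 now bears two double bonds, one to the methylene carbon and one to N3, and C7 bears the hydroxyl group beside its carbonyl oxygen, a carboxyl group on the nitrogen. How many atoms does the ring of the reacting atoms hold? At the saddle point, O1, C9, N3 and C7 form a ring of four atoms. Both barriers count from the minimum at the reactant end of the path, at B3LYP-D3(BJ)/def2-SVP, with geometries and harmonic frequencies of that level, as an ideal gas at 298.15 K and 1 atm; in this class one molecule passes through the saddle point. The Gibbs free energy of activation is the electronic barrier plus the changes in zero-point energy and thermal enthalpy, plus the entropy term, which is minus the temperature times the change in entropy. -1.4 kcal/mol: that is the correction of this step, whose barrier is 52.8 kcal/mol in electronic energy and 51.4 kcal/mol in free energy. 66 steps counted for the class: a median correction of -1.5 kcal/mol, four in five between -2.9 kcal/mol and -0.5 kcal/mol; this step's correction lies inside that range. Taking 1.5 kcal/mol off the electronic barrier of each of these steps gave the one in free energy to within 1.4 kcal/mol in at least four cases in five: the margin to keep. Here: 52.8 kcal/mol less 1.5 kcal/mol leaves 51.3 kcal/mol, against 51.4 kcal/mol computed: 0.1 kcal/mol apart, inside the margin.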